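In the reaction `COC(=O)c1ccc([C:2]#[CH:9])cc1.C[BH:5]C>>COC(=O)c1ccc([C:2](=[CH2:9])[B:5](C)C)cc1`, C2-B5 and C9-H5 have to form and B5-H5 has to break. The alkyne `[CH:9]#[C:2]c1ccc(C(=O)OC)cc1` carries a benzene ring on C2, and C9 is its terminal carbon, with one hydrogen of its own. Opposite the alkyne on that six-membered ring stands the methyl ester group, which keeps all its bonds as drawn. The borane `C[BH:5]C` holds two methyl groups and H5 on B5. In the drawn product `[CH2:9]=[C:2]([B:5](C)C)c1ccc(C(=O)OC)cc1`, C2 bears B5 beside the ring, and C9 is a methylene end that holds the former H5. H5 stands on B5 on the left and on C9 on the right, B5 keeps both methyl groups and takes C2 as its third neighbour, and each of the two alkyne carbons has taken up one new neighbour. C2-C9 is drawn as a triple bond on the left and as a double bond on the right.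

As drawn, from left to right, this step is a hydroboration of an alkyne by a free monomeric borane, boron and hydrogen adding to one side over four centres.

The bonds C2-B5, C9-H5 and B5-H5 need a measure, and the path needs a measure of energy. By bond order is meant the Wiberg bond order in the IAO basis, by charge the IAO charge. Energies are given in electronic energy at B3LYP-D3(BJ)/def2-SVP in the gas phase and a barrier is counted from the complex of the two partners, unless something else is named. Along the path the bonds change in one stage.

Where on the path does the transition state lie? The transition state comes at 41% of the stretch of the path in which the bonds change. How far apart do C2 and B5 stand at that place, how far C9 and H5, and how much of B5-H5 is left? The point at 41% of the stretch of the path in which the bonds change has an electronic energy at B3LYP-D3(BJ)/def2-SVP in the gas phase of 7.8 kcal/mol above the complex of the two partners, with 1.81 Å for C2-B5 (bond order 0.50), 1.75 Å for C9-H5 (0.16), 1.26 Å for B5-H5 (0.71). How high is the barrier? The calculation gives a barrier of 7.8 kcal/mol above the complex of the two partners, in electronic energy at B3LYP-D3(BJ)/def2-SVP in the gas phase. Beside it stands a barrier of 8.2 kcal/mol above the complex of the two partners, in electronic energy at ωB97M-V/def2-TZVP//B3LYP-D3(BJ)/def2-SVP in the gas phase. Is this transition state early or late? Early or late is judged here by the bond orders: on average the three forming and breaking bonds have come 30% of their way at the transition state (early under 40%, late over 60%), which makes it early; the place on the way, in per cent of the stretch, is a second measure. C2-B5 is the bond to compare at this place. C2-B5 is further along than C9-H5 at the transition state. At the transition state, B5-H5 is less advanced than C2-B5.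

What has become of C2-B5, C9-H5 and B5-H5 toward the close of the stretch? The point at 97% of the stretch of the path in which the bonds change has an electronic energy at B3LYP-D3(BJ)/def2-SVP in the gas phase of 28.0 kcal/mol below the complex of the two partners, with 1.56 Å for C2-B5 (bond order 0.91), 1.11 Å for C9-H5 (0.92), 2.20 Å for B5-H5 (0.03). From the point at 97% of that stretch the energy has 17.4 kcal/mol yet to fall to the minimum at the product end of the path. The calculation finds a reaction energy of -45.4 kcal/mol between the minima at the two ends of the path, in electronic energy at B3LYP-D3(BJ)/def2-SVP in the gas phase.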